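Question: the keto aldehyde `C[C:6](=[O:8])[C:2](C)(C)[CH:1]=[O:7]` can rearrange by shifting either of its two acyl groups from carbon to oxygen; how do the two barriers compare, and what sets the two transition states apart?

The drawn structure comes before any number. The quaternary carbon C2 bears two methyl groups and two carbonyl groups. One of these is the formyl group, whose carbon C1 carries a hydrogen and the oxygen O7. The other is the acetyl group, whose carbon C6 carries a methyl group and the oxygen O8.

In channel 2, written `C[C:6](=[O:8])[C:2](C)(C)[CH:1]=O>>C[C:6]([O:8][CH:1]=O)=[C:2](C)C`, the formyl group changes its place. C2-C1 breaks and C1-O8 forms. In the product C2-C6 is drawn as a double bond and C6-O8 as a single bond, and the molecule is the formate ester `CC(C)=C(C)OC=O`.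

In channel 1, written `C[C:6](=O)[C:2](C)(C)[CH:1]=[O:7]>>C[C:6](=O)[O:7][CH:1]=[C:2](C)C`, the acetyl group changes its place. C6-C2 breaks and C6-O7 forms. In the product C2-C1 is drawn as a double bond and C1-O7 as a single bond, and the molecule is the acetate ester `CC(=O)OC=C(C)C`.

In each channel the reacting atoms form a ring of four atoms at the transition state. That ring holds the migrating acyl carbon, C2, the other carbonyl carbon and its oxygen.

From the structures alone, the forecaster reasoned that a migrating carbon bearing only a hydrogen would find room in the small ring more easily than one bearing a methyl group. The forecaster argued that the formyl carbon should be the better acceptor of the two carbonyl carbons, and that the ketone oxygen should be the better donor of the two oxygens. The forecaster thought that the four-fold substituted double bond of the formate ester would lend part of its stability to the transition state. The forecaster expected that channel 2 would have the lower barrier.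

Now the conventions for the energies: the level is B3LYP-D3/TZVP in the gas phase and the energies are given in electronic energy, unless something else is named; a barrier is counted from the reactant as the data set optimised it on its own. The energies are the RGD1 data set's own, at B3LYP-D3/TZVP; the set assigned each saddle point to its reaction with a trained classifier and reports no path followed from any of them at a DFT level; bond orders and charges are ours, at B3LYP-D3(BJ)/def2-SVP on the data set's geometries. For everything said below on bonds and charges, the bond orders are of Wiberg's kind, in the IAO basis and the charges are IAO charges, at B3LYP-D3(BJ)/def2-SVP on the data set's geometries.

Channel 2 is taken up at its saddle point. There on average the two forming and breaking bonds stand at 52% of their change in bond order at the transition state of channel 2. On its two changing bonds: at the transition state of channel 2, C1-O8 is less advanced than C2-C1. The calculation finds 0.33 e on C1 at the transition state of channel 2, -0.04 e on C2 and -0.50 e on O8.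

Channel 1 is taken up in the same manner. There on average the two forming and breaking bonds stand at 53% of their change in bond order at the transition state of channel 1. The calculation finds 0.45 e on C6, -0.11 e on C2 and -0.40 e on O7.

On the barriers: the blind forecast that channel 2 would have the lower barrier does not hold: the barrier in electronic energy at B3LYP-D3/TZVP in the gas phase (above the reactant as the data set optimised it on its own) on channel 1, 49.1 kcal/mol, and that on channel 2, 49.9 kcal/mol, are about the same. For the gap the calculation gives that the barrier in electronic energy at B3LYP-D3/TZVP in the gas phase (above the reactant as the data set optimised it on its own) of channel 2 and that of channel 1 lie 0.8 kcal/mol apart, which counts as about the same. The verdict is that channel 1 and channel 2 lie too close to name a winner.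

What sets the two transition states apart is asked one quantity at a time. On their position, the transition state is central in both channels. On how evenly the bonds have changed, the synchronicity at the transition state of channel 2, 0.68, is smaller than that at the transition state of channel 1, 0.81. On the quaternary carbon, the charge on C2 at the transition state of channel 2, -0.04 e, is more positive than that at the transition state of channel 1, -0.11 e. On the two product sides, the reaction energy in electronic energy at B3LYP-D3/TZVP in the gas phase (between the molecules of the two sides, each as the data set optimised it on its own) on channel 1, -5.1 kcal/mol, is lower than that on channel 2, 1.4 kcal/mol.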